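As drawn, the reacting atoms of the reactant `CCC[C:1](=[CH2:7])[CH2:8][O:2][C:9](OC)=[S:5]` carry two groups besides the hydrogens of their methylene carbons: a propyl chain on the alkene carbon C1 and a methoxy group on C9. The product, `CCC[C:1]([CH2:7][S:5][C:9](OC)=[O:2])=[CH2:8]`, is an isomer of the reactant, and it carries the same two groups on the same two carbons.

The step drawn here, read from left to right, is a [3,3] rearrangement of an O-allylic thiono compound to the S-allylic thiolo compound, drawn as one step.

In the reactant, C1-C7 and S5-C9 are the two double bonds, with C7 as the methylene end of the alkene, and O2-C8 links the oxygen to the allylic methylene carbon C8. On the product side one bond is new: S5-C7 forms, joining the sulfur to the carbon that was the methylene end of the alkene. One bond is gone: O2-C8 breaks, and the oxygen has lost its link to C8. At the alkene carbons, C1-C7 drops to a single bond and C8-C1 rises to a double bond, which makes C8 the methylene end of the new alkene. At the other end, S5-C9 drops to a single bond and C9-O2 rises to a double bond. The atoms C1, C7, S5, C9, O2 and C8 form the ring of six atoms at the transition state, a chair.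

For both reaction energies the reactant side's energy is taken off the product side's: a difference between the reactant and the product, each at its lowest located minimum; throughout this class one molecule becomes another; energies, geometries and harmonic frequencies alike come from B3LYP-D3(BJ)/def2-SVP, gas phase; each species counts as an ideal gas at 1 atm, 298.15 K. This step has an electronic reaction energy of -15.3 kcal/mol; in free energy it stands at -15.9 kcal/mol: a correction of -0.6 kcal/mol. -0.1 kcal/mol is the entropy term by itself: with the count of molecules unchanged, translation carries over and rotation nearly so; the remaining -0.5 kcal/mol of the correction comes from zero-point energy and thermal enthalpy. For the 14,077 computed steps of whatever class in which one molecule becomes another, the largest with 26 non-hydrogen atoms, the corrections centre on a median of 0.0 kcal/mol, with four in five between -1.7 kcal/mol and +2.8 kcal/mol; a step of an unknown class can go by its electronic reaction energy alone, give or take 2.8 kcal/mol. -1.0 kcal/mol is the median correction of 344 counted steps of this one class; four in five of them lie from -1.8 kcal/mol to -0.2 kcal/mol; this step's own correction lies inside that range. Knowing the class sharpens the estimate: take 1.0 kcal/mol off the electronic reaction energy of a further step to reach the one in free energy, margin 0.8 kcal/mol (how far that range reaches from its median); what the margin covers is the correction's spread, not the error of a reaction energy. On this step the coarser rule adds nothing: -15.3 kcal/mol against -15.9 kcal/mol computed, 0.6 kcal/mol apart, inside the coarser rule's margin of 2.8 kcal/mol. By the class's rule the estimate is -15.3 kcal/mol less 1.0 kcal/mol, or -16.3 kcal/mol: a gap of 0.4 kcal/mol to the computed -15.9 kcal/mol, inside that rule's margin of 0.8 kcal/mol; of the two the class's rule lands nearer.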